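`C=C[C:5]#[N+:4][O-:2].CC(C)(C)[C:1]#[CH:7]>>C=C[c:5]1[n:4][o:2][c:1](C(C)(C)C)[cH:7]1`

`[CH:5]#[N+:4][O-:2].CC(C)(C)[C:1]#[CH:7]>>CC(C)(C)[c:1]1[o:2][n:4][cH:5][cH:7]1`

The two reactions shown share their class: either one, taken from left to right as drawn, is a 1,3-dipolar cycloaddition of a nitrile oxide to an alkyne.

The vinyl member carries a vinyl group on C5, and the hydrogen member carries a hydrogen atom on that carbon; this is the single change between the two. On the left-hand side of each reaction stand two molecules. One is the nitrile oxide, a chain of C5, N4 and O2 with a triple bond C5-N4, a positive formal charge on N4 and a negative formal charge on O2. The other is an alkyne with a triple bond C7-C1, a hydrogen atom on C7 and a tert-butyl group on C1. On the right-hand side of each reaction stands one molecule, a five-membered ring of C5, N4, O2, C1 and C7 with no formal charges. The right-hand side has two bonds that the left-hand side lacks: C5-C7 and O2-C1. No connection between labelled atoms is absent from it; C5-N4 and C7-C1, triple on the left-hand side, are ring bonds on the right-hand side. The changed group stands directly on C5 on both sides: on the left-hand side on the carbon end of the nitrile oxide, on the right-hand side on the ring atom between N4 and C7, itself an atom of the new bond C5-C7.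

The structures of reactants and products were optimised once, at B3LYP-D3(BJ)/def2-SVP, and both levels use them; either member's reaction energy is a difference between the separate, relaxed molecules of the two sides: right-hand side less left-hand side; a difference of 1.0 kcal/mol or less is too close to call; above that, the lower reaction energy is the more negative or less positive one; only the level changes; the reaction energies stay electronic and in the gas phase.

At M06-2X/def2-TZVP the vinyl member shows a reaction energy of -81.7 kcal/mol, the hydrogen member one of -82.9 kcal/mol, so that the hydrogen member lies 1.2 kcal/mol lower.

The vinyl member's reaction energy at ωB97M-V/def2-TZVP amounts to -86.5 kcal/mol, the hydrogen member's to -86.6 kcal/mol: too close to call, the difference being 0.1 kcal/mol.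

The hydrogen member's reaction energy less the vinyl member's equals the energy of an exchange on paper, in which the hydrogen member's reaction runs forwards and the vinyl member's backwards.

On going from M06-2X/def2-TZVP to ωB97M-V/def2-TZVP the reaction energy of the vinyl member shifts by -4.8 kcal/mol, the one of the hydrogen member by -3.7 kcal/mol; with its sign, the difference is -1.2 kcal/mol before and -0.1 kcal/mol after the change, 1.1 kcal/mol apart.

For 245 counted pairs from 172 reactions of the class, by size, reaction energies shift by 4.9 kcal/mol in the median and differences change by 0.2 kcal/mol; eight in ten differences change by no more than 0.6 kcal/mol; ranking is possible at M06-2X/def2-TZVP for 154 pairs: at ωB97M-V/def2-TZVP the ranking comes out the same in 141, opposite in none, too close to call in 13; this pair is one of the pairs counted for the class.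

For a pair of the class that was not counted, the difference at M06-2X/def2-TZVP serves as the estimate at ωB97M-V/def2-TZVP, to within 0.6 kcal/mol eight times out of ten; the ranking is kept in 141 of 154 ranked pairs; one reaction energy alone shifts by 4.9 kcal/mol in the median, at least double the 0.2 kcal/mol of a difference; the accuracy of either level is not what these counts test.

Held against that rule, this pair's difference changes by 1.1 kcal/mol, outside the rule's 0.6 kcal/mol; and a ranking is possible at M06-2X/def2-TZVP (the hydrogen member lower) but not at ωB97M-V/def2-TZVP.

How often such an estimate holds was counted on some computed cases of the class; for further cases it may hold less often.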